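`CC(C)/[CH:8]=[S+:5]/[O-:4].FC(F)(F)C[C:6]#[CH:2]`

An isopropyl group and one hydrogen sit on C8 of the sulfine. C8 is double-bonded to S5, and S5 carries O4; S5 has the formal positive charge and O4 the negative one. On the alkyne, C6 carries a trifluoroethyl group and C2 carries one hydrogen. The step as drawn is `CC(C)/[CH:8]=[S+:5]/[O-:4].FC(F)(F)C[C:6]#[CH:2]>>CC(C)[C@H:8]1[S:5][O:4][C:6](CC(F)(F)F)=[CH:2]1`.

Two bonds form, C8-C2 and O4-C6, and C8-S5 drops to a single bond. The product is a ring of five atoms, C8, S5, O4, C6 and C2, with a double bond between C2 and C6. The isopropyl group ends on a ring carbon next to sulfur, the trifluoroethyl group on a ring carbon next to oxygen.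

As drawn, from left to right, this step is a 1,3-dipolar cycloaddition of a sulfine (a thiocarbonyl oxide) to an alkyne. This sulfine has two forms, and this step starts from the one with the larger group on carbon across from the oxygen; its barrier and reaction energy count from that form alone.

How high is the saddle point between these structures? Any energy needs a stated frame, and this one has it: the setting, unless another is named: electronic energy, ωB97M-V/def2-TZVP//B3LYP-D3(BJ)/def2-SVP, the gas phase, with a barrier measured from the separated molecules. The calculation finds a barrier of 19.2 kcal/mol above the separated molecules, in electronic energy at ωB97M-V/def2-TZVP//B3LYP-D3(BJ)/def2-SVP in the gas phase.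

Does the answer change when the count starts from the complex of the two partners? From that zero, the saddle point stands at a barrier of 25.1 kcal/mol above the complex of the two partners, in electronic energy at ωB97M-V/def2-TZVP//B3LYP-D3(BJ)/def2-SVP in the gas phase. For the gap between the two zeros, counted from the complex of the two partners the barrier in electronic energy at B3LYP-D3(BJ)/def2-SVP in the gas phase is 9.8 kcal/mol higher than counted from the separated molecules. One caution: in a basis of this size each partner borrows the other's basis functions once the two are close, which lowers the complex and the transition state by a few kcal/mol against the separated molecules (basis-set superposition).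

What do other levels of theory give for the same saddle point? On the geometries optimised at B3LYP-D3(BJ)/def2-SVP, the saddle point's and those of the minima on both sides, the barrier in electronic energy above the separated molecules in the gas phase comes to 8.9 kcal/mol at B3LYP-D3(BJ)/def2-SVP, 16.3 kcal/mol at B3LYP/6-31G(d), 12.2 kcal/mol at M06-2X/6-31G(d), 8.4 kcal/mol at PBE0-D3(BJ)/def2-SVP and 19.2 kcal/mol at ωB97M-V/def2-TZVP.

How far does each of these stand from the level of the geometries? Take the shifts one at a time. Going from B3LYP-D3(BJ)/def2-SVP to B3LYP/6-31G(d)//B3LYP-D3(BJ)/def2-SVP, in electronic energy in the gas phase, raises the barrier, counted from the separated molecules, by 7.4 kcal/mol. Next, going from B3LYP-D3(BJ)/def2-SVP to M06-2X/6-31G(d)//B3LYP-D3(BJ)/def2-SVP, in electronic energy in the gas phase, raises the barrier, counted from the separated molecules, by 3.3 kcal/mol. Then, going from B3LYP-D3(BJ)/def2-SVP to PBE0-D3(BJ)/def2-SVP//B3LYP-D3(BJ)/def2-SVP, in electronic energy in the gas phase, moves the barrier, counted from the separated molecules, by 0.5 kcal/mol: the two values count as about the same.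

What happens to the count once a continuum medium surrounds the molecules? For toluene, at B3LYP-D3(BJ)/def2-SVP, in electronic energy, a conductor-like polarizable continuum model of toluene in place of the gas phase raises the barrier, counted from the separated molecules, by 1.8 kcal/mol, and at B3LYP-D3(BJ)/def2-SVP, in electronic energy, the SMD (solvation model based on density) continuum model of toluene in place of the gas phase raises the barrier, counted from the separated molecules, by 1.7 kcal/mol. For acetonitrile, at B3LYP-D3(BJ)/def2-SVP, in electronic energy, a conductor-like polarizable continuum model of acetonitrile in place of the gas phase raises the barrier, counted from the separated molecules, by 3.4 kcal/mol, and at B3LYP-D3(BJ)/def2-SVP, in electronic energy, the SMD (solvation model based on density) continuum model of acetonitrile in place of the gas phase raises the barrier, counted from the separated molecules, by 2.9 kcal/mol.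

Where does the step lead once the ring is closed? The path shows a -59.0 kcal/mol reaction energy between the minima at the two ends of the path, in electronic energy at B3LYP-D3(BJ)/def2-SVP in the gas phase. The step has a -49.1 kcal/mol reaction energy between the minima at the two ends of the path, in electronic energy at ωB97M-V/def2-TZVP//B3LYP-D3(BJ)/def2-SVP in the gas phase.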